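The groups at the reacting atoms can be read off the two structures of `C[C:7]#[N+:4][C-:1](Oc1ccccc1)[CH:5]=[CH2:9]>>C[C:7]1=[N:4][C:1](Oc2ccccc2)=[CH:5][CH2:9]1`. As drawn, from left to right, this step is a 1,5-electrocyclisation of a C-vinyl nitrile ylide. The reactant `[CH2:9]=[CH:5][C-:1]([N+:4]#[C:7]C)Oc1ccccc1` is an open chain with a formal positive charge on N4 and a formal negative charge on C1. C1 bears a phenoxy group through its oxygen and is bonded to N4 and to the vinyl carbon C5. C5 carries one hydrogen and is doubly bonded to C9, a methylene end. The other neighbour of N4 is C7, joined to it by a triple bond and carrying a methyl group. The product `C[C:7]1=[N:4][C:1](Oc2ccccc2)=[CH:5][CH2:9]1` is a five-membered ring of four carbons and one nitrogen, and it bears no formal charge. The one new bond is C7-C9, which closes the ring between the methyl-bearing carbon and the methylene end. No link between two atoms is gone on the product side. C5-C9 drops to a single bond, and C9 is a ring methylene. C1-C5 rises to a double bond, which places the phenoxy group on a doubly bonded ring carbon. The triple bond between C7 and N4 stands as a double bond in the ring, and C7 has the methyl carbon, N4 and C9 as its three neighbours. Both levels are run on one set of geometries, from B3LYP-D3(BJ)/def2-SVP; each reaction energy is taken between the reactant and the product, each at its lowest located minimum; electronic energies in the gas phase are used throughout. For this step the calculation gives a reaction energy of -49.3 kcal/mol at M06-2X/def2-TZVP and of -52.5 kcal/mol at ωB97M-V/def2-TZVP; that is a shift of -3.2 kcal/mol. In this class, with 99 steps counted, the same change of level shifts the reaction energy by -3.9 kcal/mol in the median, by -4.2 kcal/mol to -3.2 kcal/mol in eight of ten; this step is among those counted and lies at the upper end of that span. On a further step of the class, take 3.9 kcal/mol off its reaction energy at M06-2X/def2-TZVP to estimate the one at ωB97M-V/def2-TZVP; the margin is 0.7 kcal/mol (how far the span above reaches from its median); it is the shift's spread that the margin measures: how near either level comes to the true value is another matter. On this step: -49.3 kcal/mol less 3.9 kcal/mol gives -53.2 kcal/mol; the calculation at ωB97M-V/def2-TZVP has -52.5 kcal/mol; 0.7 kcal/mol apart, inside the margin.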